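`C/[CH:5]=[C:3](\N)[CH2:2][CH:9]=O`

Question: what does a hydroxy group in place of hydrogen on C5 do to the barrier and to the transition state of this shift of a formyl group?

The single change sits on C5. In the hydrogen member `C/[CH:5]=[C:3](\N)[CH2:2][CH:9]=O` this carbon bears a hydrogen, in the hydroxy member `C/[C:5](O)=[C:3](\N)[CH2:2][CH:9]=O` a hydroxy group, and all other atoms are the same. C5 is itself a reacting atom: it receives the new bond to the formyl carbon C9. Reading the drawn structures, C5-C9 forms and C2-C9 breaks, C2-C3 rises to a double bond and C3-C5 drops to a single bond. The four atoms C2, C3, C5 and C9 make up the ring of the transition state. The products are `C=C(N)C(C)C=O` and `C=C(N)[C@](C)(O)C=O`.

How high is each barrier? For all energies, the level is B3LYP-D3/TZVP in the gas phase and the energies are given in electronic energy, unless something else is named; a barrier is counted from the reactant as the data set optimised it on its own. The energies are the RGD1 data set's own, at B3LYP-D3/TZVP; the set assigned each saddle point to its reaction with a trained classifier and reports no path followed from any of them at a DFT level; bond orders and charges are ours, at B3LYP-D3(BJ)/def2-SVP on the data set's geometries. The calculation finds that going from the hydrogen member to the hydroxy member lowers the barrier in electronic energy at B3LYP-D3/TZVP in the gas phase (above the reactant as the data set optimised it on its own) by 7.0 kcal/mol, from 48.2 kcal/mol to 41.2 kcal/mol.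

What do the two saddle points look like side by side? For what comes next, by bond order is meant the Wiberg bond order in the IAO basis, by charge the IAO charge, at B3LYP-D3(BJ)/def2-SVP on the data set's geometries. The changed group stands on C5, and the bond to ask about is C5-C9 beside its partner C2-C9. The calculation finds that C5-C9 is further along than C2-C9 at the transition state of the hydroxy member. On the mean over both bonds, the mean share of their change in bond order that the two forming and breaking bonds have made at the transition state of the hydrogen member, 51%, and that at the transition state of the hydroxy member, 51%, are about the same, and the transition state is central in both members. How evenly do the bonds change? By the calculation, the synchronicity at the transition state of the hydroxy member, 0.66, is smaller than that at the transition state of the hydrogen member, 0.80.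

Where does the step finish in energy? By the calculation, the reaction energy in electronic energy at B3LYP-D3/TZVP in the gas phase (between the molecules of the two sides, each as the data set optimised it on its own) for the hydrogen member, 0.9 kcal/mol, is higher than that for the hydroxy member, -2.0 kcal/mol.

Now the charges on the reacting atoms. On the carbon that bears the changed group, the calculation finds that the charge on C5 at the transition state of the hydroxy member, 0.16 e, is more positive than that at the transition state of the hydrogen member, -0.22 e. On the carbon that gives up the formyl group, the charge on C2 at the transition state of the hydroxy member, -0.36 e, is more positive than that at the transition state of the hydrogen member, -0.39 e. On the formyl carbon itself, the charge on C9 at the transition state of the hydrogen member, 0.23 e, is more positive than that at the transition state of the hydroxy member, 0.18 e. Which charge on C9 goes with the lower barrier?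

In this pair the lower barrier in electronic energy at B3LYP-D3/TZVP in the gas phase goes with the less positive charge on C9 at the transition state.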